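`C=[C:9]([O:8]C)[C:5](C)=[CH2:3]>>C=[C:9]=[C:5](C)[CH2:3][O:8]C` The reactant is a butadiene that has a methoxy group on one inner carbon and a methyl group on the other; the product is an allene with a methoxymethyl group. As drawn, C3-O8 forms and C9-O8 breaks, and the reacting atoms make a ring of four atoms at the transition state. Is the methyl-bearing inner carbon of the diene most negative at the transition state, of the three places along the path?

Reactant end of the path, transition state, product end: in that order, the labelled atoms' IAO charges, at B3LYP-D3(BJ)/def2-SVP, in e: C3 -0.29, -0.04, -0.02; C5 0.01, -0.16, -0.05; C9 0.20, 0.18, 0.01; O8 -0.32, -0.28, -0.38. C5 is the carbon that holds the methyl group, and it sits between the two carbons that trade the oxygen; of the three places it is at the transition state that C5 is most negative: by 0.17 e against the reactant end of the path, by 0.11 e against the product end. C3 is the terminal methylene carbon next to C5, the one that receives the methoxy oxygen, and among the labelled atoms C3 has become more positive by 0.25 e on the way to the transition state, more than any other.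

Again reactant end, transition state, product end of the path: the Wiberg orders (IAO basis, at B3LYP-D3(BJ)/def2-SVP) of the bonds that change: C3-O8 0.01, 0.62, 0.99; C9-O8 1.06, 0.64, 0.00; C5-C3 1.85, 1.21, 0.97; C9-C5 1.05, 1.42, 1.87. O8 is the methoxy oxygen, bonded to C9 in the diene and to C3 in the allene, and at the transition state C3-O8, which forms, has gone through 62% of its change in bond order, the most among the bonds that form or break, and C9-O8, which breaks, through 40%, the least. Over the bonds that form or break (C3-O8 and C9-O8), and not over those that only change their order, the synchronicity at the transition state comes to 0.78; at 1 all of them would have gone through the same share of their change in bond order. Added up over the changing bonds that end at one atom, the Wiberg orders at the reactant end of the path, at the transition state and at the product end come to: C5 (C5-C3 and C9-C5): 2.90, 2.63, 2.84, lowest at the transition state; C3 (C3-O8 and C5-C3): 1.86, 1.83, 1.96, at the transition state neither lowest nor highest by as much as 0.10. Where a labelled atom with two or more changing bonds is more negative at the transition state than at either end of the path, the sum of these bonds' orders is lowest at the transition state, by 0.10 or more against both ends, in 95 of every 100 such atoms in the steps computed for this set as this one was, neither lowest nor highest by that much in 5, and highest in 0; C5 belongs to the 95 with the lowest sum at the transition state. For this shift of the methoxy group from C9 to C3 the calculation finds a barrier of 81.7 kcal/mol in electronic energy above the minimum at the reactant end of the path at ωB97M-V/def2-TZVP//B3LYP-D3(BJ)/def2-SVP in the gas phase.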